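Which bonds change in the step `Fc1cc(F)cc([C:4]#[C:1][CH2:7][B:5]2OCCO2)c1.[CH2:6]=[O:9]>>Fc1cc(F)cc([C:4](=[C:1]=[CH2:7])[CH2:6][O:9][B:5]2OCCO2)c1`, and how far apart do its reaction energies in two kinds of energy lie?

On the left stand two molecules. In `Fc1cc(F)cc([C:4]#[C:1][CH2:7][B:5]2OCCO2)c1` a phenyl ring with two fluorine atoms sits on C4, one end of the triple bond C4-C1; the other end, C1, bears the methylene carbon C7, and C7 holds B5, the boron atom of a five-membered ring closed through two oxygen atoms and an ethylene bridge. The partner `[CH2:6]=[O:9]` is formaldehyde, whose carbonyl carbon C6 carries only hydrogen beside its double bond to O9. On the right stands one molecule, `[CH2:7]=[C:1]=[C:4]([CH2:6][O:9][B:5]1OCCO1)c1cc(F)cc(F)c1`, an allene with its methylene end at C7 and the difluorophenyl ring on C4, in which O9 links C6 to B5.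

The step drawn here, read from left to right, is a propargylboration of an aldehyde, in which the far end of the triple bond takes the carbonyl carbon over a ring of six.

Two bonds are new on the product side: C4-C6 joins the ring-bearing alkyne carbon to the carbonyl carbon, and B5-O9 joins boron to the carbonyl oxygen. One bond is gone: C7-B5, the link between the methylene carbon and boron. C4-C1, a triple bond on the left, is drawn as a double bond on the right. C1-C7 rises to a double bond. O9-C6 drops to a single bond. The carbon taking C6 and the carbon giving up B5 are C4 and C7, with C1 between them.

A reaction energy here is the product side's energy less the reactant side's, taken between the separate, relaxed molecules of the two sides; throughout this class two molecules become one; everything here is at B3LYP-D3(BJ)/def2-SVP in the gas phase, the geometries and harmonic frequencies too; 298.15 K, every species an ideal gas at 1 atm; the entropy term means minus the temperature times the entropy of the product side less that of the reactant side, so lost entropy shows as a plus. This step's reaction energy: -48.9 kcal/mol in electronic energy, -31.3 kcal/mol in free energy; the correction is +17.6 kcal/mol. By itself the entropy term is +14.5 kcal/mol: of two molecules' translation and rotation only one molecule's is left in the product; zero-point energy and thermal enthalpy make up the other +3.1 kcal/mol of the correction. Taking every class together, over 30,148 computed steps in which two molecules become one, none larger than 28 non-hydrogen atoms, the correction has a median of +18.1 kcal/mol, and four in five lie between +16.0 kcal/mol and +19.8 kcal/mol; without a class to go by, the rule by the count of molecules gives the estimate: the electronic reaction energy plus 18.1 kcal/mol, with a margin of 2.1 kcal/mol. That count is mostly of cycloadditions, though, and a whole class of any kind can lie outside its margin, often at about 15 kcal/mol. Taken by itself, this class has 48 counted steps with a median correction of +16.4 kcal/mol, and +14.9 kcal/mol to +17.6 kcal/mol holds four in five; the step told here stands at the upper end of that range. With the class known, add 16.4 kcal/mol to a further step's electronic reaction energy to get the one in free energy, with a margin of 1.5 kcal/mol (how far that range reaches from its median: at least four in five of the counted steps stay within that margin); it is the correction's spread that the margin measures: how accurate the reaction energy is at this level is another matter. Worked on this step, the rule by the count of molecules gives -30.8 kcal/mol; the calculation has -31.3 kcal/mol; the two lie 0.5 kcal/mol apart, inside the count's margin of 2.1 kcal/mol. With the class known, -48.9 kcal/mol plus 16.4 kcal/mol comes to -32.5 kcal/mol, which leaves 1.2 kcal/mol to the computed -31.3 kcal/mol, inside the class's margin of 1.5 kcal/mol; here the rule by the count of molecules comes nearer.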